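`CS(=O)(=O)[N:1]=[N+:5]=[N-:8].O=C1OC[CH:9]=[CH:4]1`

Five atoms make up the ring in which the bonds change: N1, N5 and N8 on one side, C4 and C9 on the other. The whole step as drawn is `CS(=O)(=O)[N:1]=[N+:5]=[N-:8].O=C1OC[CH:9]=[CH:4]1>>CS(=O)(=O)[N:1]1[N:5]=[N:8][C@@H:4]2C(=O)OC[C@H:9]12`. The step drawn here, read from left to right, is a 1,3-dipolar cycloaddition of an azide to an alkene. Partner A is `CS(=O)(=O)[N:1]=[N+:5]=[N-:8]`, which bears N1, N5 and N8, and partner B is `O=C1[CH:4]=[CH:9]CO1`, which bears C4 and C9.

What has to happen to these atoms? Reading the two sides of the drawing, N1-C9 forms and N8-C4 forms, so two new bonds close the ring. N1-N5 drops to a single bond, and C9-C4 drops to a single bond. In the product the three nitrogen atoms stay in one chain, and that chain is closed onto the two carbon atoms.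

What sits on the reacting atoms? N1 carries the methylsulfonyl group, and N8 carries no substituent. C4 is bonded to the carbonyl carbon of the ring ester. C9 is bonded to the ring methylene, which is bonded in turn to the ring oxygen. Both partners therefore have two ends with different neighbours. Does that difference put one new bond in front of the other at the saddle point? And which partner hands electrons to which?

Start with distance. The optimised saddle point has a single imaginary frequency of 385i cm-1 and lengths of 2.08 Å for N1-C9 and 2.12 Å for N8-C4 at the transition state. The closed ring has N1-C9 at 1.47 Å at the product end of the path and N8-C4 at 1.48 Å.

To follow each bond along the path, one definition is needed: by bond order is meant the Wiberg bond order in the IAO basis, by charge the IAO charge, at B3LYP-D3(BJ)/def2-SVP. Has one new bond got further than the other? The bond order of N1-C9 at the transition state, 0.37, and that of N8-C4, 0.37, are about the same. Along the path N8-C4 and N1-C9 change together, and the saddle point carries a synchronicity of 0.99 at the transition state. Along the path the bonds change in one stage.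

Where on the path does this point lie? The two forming bonds have made 38% of their change in bond order on average at the transition state, and the saddle point is early. The partners' own bonds there show N1-N5 with a bond order of 1.35 at the transition state, N5-N8 with a bond order of 2.13 and C9-C4 with a bond order of 1.44.

Which partner gives electrons? Two orbital gaps come into question: the gap from the HOMO of partner B to the LUMO of partner A at B3LYP-D3(BJ)/def2-SVP, 5.5 eV, is smaller than the gap from the HOMO of partner A to the LUMO of partner B at B3LYP-D3(BJ)/def2-SVP, 6.7 eV. At the saddle point, partner B has given up 0.05 e of charge at the transition state, and partner A has taken up 0.05 e of charge at the transition state.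

What remains is the height of the climb and the end of the step. The level is ωB97M-V/def2-TZVP//B3LYP-D3(BJ)/def2-SVP in the gas phase, the energies are given in electronic energy and a barrier is counted from the separated molecules, unless something else is named. For reaching the saddle point the calculation arrives at a barrier that comes to 21.1 kcal/mol in electronic energy above the separated molecules at ωB97M-V/def2-TZVP//B3LYP-D3(BJ)/def2-SVP in the gas phase. Once both new bonds are closed, the step ends with a -24.0 kcal/mol reaction energy in electronic energy between the separate, relaxed molecules of the two sides at ωB97M-V/def2-TZVP//B3LYP-D3(BJ)/def2-SVP in the gas phase.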